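Begin with what the drawing can vouch for and ask of everything else where its number is. The reaction as drawn is `C[CH:9]([NH2:3])[C:5](C)(N)[C:6](=O)O>>C/[CH:9]=[C:5](\C)N.O=[C:6](O)[NH2:3]`. C9 carries a methyl group, a hydrogen and the amino nitrogen N3, and it is bonded to C5. C5 has four neighbours: C9, a methyl group, a second amino group and C6. C6 is the carbon of the carboxyl group. The atoms N3, C9, C5 and C6 therefore stand in a row, with N3 and C6 at its two ends.

On the right of the arrow stand two molecules. One is `C/[CH:9]=[C:5](\C)N`, in which C9 and C5 are joined by a double bond. C5 keeps its methyl group and its second amino group there, and C9 keeps its methyl group. The other is `[NH2:3][C:6](=O)O`, in which N3 sits on C6 and C6 still holds both of its oxygens. Reading the two sides against each other, one bond forms, C6-N3, and two break, C5-C6 and C9-N3, while C5-C9 rises to a double bond. The carboxyl group has thus left C5 and ended up on the nitrogen that C9 has lost. At the transition state the reacting atoms form a ring of four atoms.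

That much is drawn, and the drawing tells nothing further. What still has to be known? How high is the climb? Where on the path does the transition state lie? Do the bonds change together or one after the other? Each of these questions needs a number or a computed fact, and numbers need conventions. What follows is electronic energy at B3LYP-D3(BJ)/def2-SVP in the gas phase wherever nothing else is named, with each barrier counted from the minimum at the reactant end of the path. Further, by bond order is meant the Wiberg bond order in the IAO basis.

Three distances need watching: N3 to C6, C5 to C6 and C9 to N3. Where do they stand near the start of the stretch in which the bonds change? 2% into the stretch of the path in which the bonds change, the electronic energy at B3LYP-D3(BJ)/def2-SVP in the gas phase stands at 12.9 kcal/mol above the minimum at the reactant end of the path; C6-N3 is 2.17 Å long (bond order 0.13), C5-C6 is 1.55 Å long (0.89), C9-N3 is 1.48 Å long (0.99).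

The next place to inspect is the middle of that stretch. What do the same three bonds look like there, and what energy goes with them? 50% into that stretch the energy stands at 53.5 kcal/mol; C6-N3 is 1.59 Å long (bond order 0.71), C5-C6 is 1.67 Å long (0.76), C9-N3 is 1.85 Å long (0.73).

The point at 50% of that stretch is not the path's end: its energy stands 56.3 kcal/mol above the minimum at the product end of the path. The step has a reaction energy in electronic energy between the minima at the two ends of the path at B3LYP-D3(BJ)/def2-SVP in the gas phase that comes to -2.8 kcal/mol.

Where, then, does the saddle point lie, and how is it to be classed? The transition state lies at 64% of the stretch of the path in which the bonds change, and judged by how far the bond changes have come, the transition state is central.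

How high is the climb up to it? The calculation gives the step a barrier in electronic energy above the minimum at the reactant end of the path at B3LYP-D3(BJ)/def2-SVP in the gas phase that comes to 62.1 kcal/mol. Beside it stands a barrier in electronic energy above the minimum at the reactant end of the path at ωB97M-V/def2-TZVP//B3LYP-D3(BJ)/def2-SVP in the gas phase that comes to 66.1 kcal/mol.

Does the path have any intermediate stop on the way over? The path runs in one stage.

One stage still leaves the sequence open, and a sceptic takes that bond by bond. How does the new bond stand against the carbon-carbon bond that breaks? Along the path C5-C6 lags behind C6-N3. And how does it stand against the carbon-nitrogen bond that breaks? Along the path C6-N3 changes before C9-N3.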